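Trust nothing here that the drawing cannot show. At the reactant end of the path, every bond stands as drawn on the left of `O=[C:2]=[CH:7]/[CH:6]=[CH:9]\[CH:5]=[CH:4]\c1ccccn1>>O=[C:2]1[CH:7]=[CH:6][CH:9]=[CH:5][C@@H:4]1c1ccccn1`. What does that left side really commit us to? C2 is doubly bonded to the oxygen and doubly bonded to C7. C7 is singly bonded to C6, C6 doubly to C9, C9 singly to C5, and C5 doubly to C4. C4 bears a hydrogen and the pyridine ring, attached through the ring carbon next to the nitrogen. The chain therefore runs open from C2 to C4, with double and single bonds alternating along it.

The step drawn here, read from left to right, is a six-electron ring closure of a dienylketene to a cyclohexa-2,4-dienone.

Which bonds must change, then? Count them off the two drawings instead of taking the name on trust. C2-C4 forms, and that new bond joins the two ends of the chain. The drawn product has a six-membered ring. C7-C6 rises to a double bond. C9-C5 rises to a double bond. C2-C7 drops to a single bond. C6-C9 drops to a single bond. C5-C4 drops to a single bond. The pyridine ring stands on no list of changes, and the carbon-oxygen bond is drawn double on both sides.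

A figure is worth nothing until its terms are stated: the level is B3LYP-D3(BJ)/def2-SVP in the gas phase and the energies are given in electronic energy, unless something else is named; a barrier is counted from the minimum at the reactant end of the path. Charges are IAO charges and bond orders are Wiberg bond orders in the IAO basis.

Now look at C2 and C4: how far apart do they stand, and at what energy? At 4% of the stretch of the path in which the bonds change the electronic energy at B3LYP-D3(BJ)/def2-SVP in the gas phase is 3.0 kcal/mol above the minimum at the reactant end of the path, with C2-C4 at 2.55 Å (bond order 0.08).

How high is the barrier that this closure has to pass? The calculation finds a barrier in electronic energy above the minimum at the reactant end of the path at B3LYP-D3(BJ)/def2-SVP in the gas phase that comes to 5.7 kcal/mol. Beside it stands a barrier in electronic energy above the minimum at the reactant end of the path at ωB97M-V/def2-TZVP//B3LYP-D3(BJ)/def2-SVP in the gas phase that comes to 8.8 kcal/mol.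

Where on the path does that saddle point lie? The transition state comes at 38% of the stretch of the path in which the bonds change. And what does that place amount to, measured by the bonds themselves? Judged by how far the bond changes have come, the transition state is early.

Could an intermediate be hiding between the two ends? The path runs in one stage. Where, then, does the new bond pass its midpoint? C2-C4 is half changed at 54% of the stretch of the path in which the bonds change.

One more check on C2-C4: what distance and bond order does it show close to the end of the stretch? At 94% of the stretch of the path in which the bonds change the electronic energy at B3LYP-D3(BJ)/def2-SVP in the gas phase is 14.7 kcal/mol below the minimum at the reactant end of the path, with C2-C4 at 1.68 Å (bond order 0.86). The point at 94% of that stretch is not the path's end: its energy stands 7.3 kcal/mol above the minimum at the product end of the path. The whole step carries a reaction energy in electronic energy between the minima at the two ends of the path at B3LYP-D3(BJ)/def2-SVP in the gas phase that comes to -22.0 kcal/mol.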